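What does it cost to carry the hydrogen on boron across to the carbon on the other side of nitrogen?

Here is the step as drawn: `C[BH-:4](C)[N+:9](C(F)F)=[C:7](C)C>>C[B:4](C)[N:9](C(F)F)[CH:7](C)C`. The step drawn here, read from left to right, is a hydride shift from boron to carbon in the Lewis adduct of a borane and an imine. The step starts from the Lewis adduct of the borane and the imine, and the B-N bond stays; the saddle point and the path are computed here for that adduct alone, in the gas phase.

Start with the left side. B4 carries two methyl groups and H4, and it has a formal negative charge. Its neighbour N9 has a formal positive charge, a difluoromethyl group and a double bond to C7. C7 bears two methyl groups and no hydrogen. On the right side both formal charges are gone, and B4 keeps its two methyl groups and its link to N9. The former H4 now sits on C7.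

So the drawing asks for three changes: H4-C7 forms, B4-H4 breaks, and C7-N9 drops to a single bond. That leaves some plain questions. How long are the two bonds at the saddle point? How much has each changed by then? What happens at nitrogen? What charge does the moving hydrogen carry? Where does the saddle point lie between the two ends?

Take the lengths. The hydrogen starts out with a B4-H4 distance of 1.22 Å at the reactant end of the path. The saddle point shows 1.97 Å for H4-C7 and 1.27 Å for B4-H4 at the transition state. The finished bond on carbon has an H4-C7 distance of 1.10 Å at the product end of the path.

One note on terms: by bond order is meant the Wiberg bond order in the IAO basis, by charge the IAO charge, at B3LYP-D3(BJ)/def2-SVP. The transition state has H4-C7 with a bond order of 0.10 at the transition state and B4-H4 with a bond order of 0.78. H4-C7 stands at 11% of its change in bond order, and B4-H4 stands at 17% of its change in bond order. The two forming and breaking bonds have made 14% of their change in bond order on average, with a synchronicity of 0.78 at the transition state.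

Nitrogen has two bonds to watch. At the saddle point the calculation has C7-N9 with a bond order of 1.36 at the transition state and B4-N9 with a bond order of 0.64.

Now the moving hydrogen itself. The structures carry a charge of -0.06 e on H4 at the reactant end of the path and a charge of -0.02 e on H4 at the transition state.

As for the position on the path, the saddle point is early, and the path has a single stage.

That brings us to the price of the shift. Unless something else is named, an energy here is an electronic energy at ωB97M-V/def2-TZVP on geometries from B3LYP-D3(BJ)/def2-SVP in the gas phase and a barrier is counted from the reactant at its lowest located minimum. The calculation puts the hydrogen shift at a barrier that comes to 21.4 kcal/mol above the reactant at its lowest located minimum, in electronic energy at ωB97M-V/def2-TZVP//B3LYP-D3(BJ)/def2-SVP in the gas phase. The step ends with a -36.4 kcal/mol reaction energy between the reactant and the product, each at its lowest located minimum, in electronic energy at ωB97M-V/def2-TZVP//B3LYP-D3(BJ)/def2-SVP in the gas phase.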